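On seeing the structures, the forecaster pictured the step as a shift of the formyl group from nitrogen to carbon. The drawn reaction is `C/[CH:4]=[C:1](/O)[N:8](N)[CH:6]=O>>C[C@@H:4]([CH:6]=O)/[C:1](O)=[N:8]/N`. In the reactant `C/[CH:4]=[C:1](/O)[N:8](N)[CH:6]=O` the formyl carbon C6 is bonded to N8, which also carries an amino group. N8 is bonded to C1, and C1 bears a hydroxyl group and a double bond to C4. In the product `C[C@@H:4]([CH:6]=O)/[C:1](O)=[N:8]/N` C6 is attached to C4. Read off the drawings, C6-C4 forms and N8-C6 breaks. N8-C1 rises to a double bond, and C1-C4 drops to a single bond. The reacting atoms N8, C1, C4 and C6 make up a ring of four atoms at the transition state.

The forecaster reasoned that C4 would act as a nucleophilic carbon toward the formyl carbon C6 while the link from C6 to nitrogen loosened. It reasoned that a four-membered cyclic arrangement and the orbital topology of such a shift should make the barrier high. The forecaster thought that the carbonyl oxygen on C6 and the hydroxyl group on C1 would let charge build up and drain in a push-pull manner. It thought that the amino group would make N8 a reasonable leaving partner, so that the barrier should stay below that of an unassisted alkyl shift. The forecaster assumed that the reaction would be close to thermoneutral. It reasoned that both changing bonds should pass through partial states in the ring, so the saddle point was expected to be central. Each of the two lengths was expected to lie about midway between a bonded and a nonbonded distance.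

The geometry of the saddle point comes before the energies. For the new carbon-carbon contact the calculation gives C6-C4 measuring 1.99 Å at the transition state; on this length, the forecast of 1.95 Å for C6-C4 came out 0.04 Å too short, which counts as a hit. The link between nitrogen and the formyl carbon starts as N8-C6 measuring 1.38 Å at the reactant end of the path. The calculation then gives N8-C6 measuring 1.56 Å at the transition state; on this length, the forecast of 1.75 Å for N8-C6 came out 0.19 Å too long.

The height of the saddle point needs a convention: unless something else is named, an energy here is an electronic energy at ωB97M-V/def2-TZVP on geometries from B3LYP-D3(BJ)/def2-SVP in the gas phase, and a barrier is counted from the minimum at the reactant end of the path. The calculation gives a 42.5 kcal/mol barrier in electronic energy above the minimum at the reactant end of the path at ωB97M-V/def2-TZVP//B3LYP-D3(BJ)/def2-SVP in the gas phase. On the barrier, the blind forecast of 36.0 kcal/mol for the barrier in electronic energy above the minimum at the reactant end of the path at ωB97M-V/def2-TZVP//B3LYP-D3(BJ)/def2-SVP in the gas phase came out 6.5 kcal/mol too low. For the balance of the step the calculation gives a reaction energy of -2.3 kcal/mol in electronic energy between the minima at the two ends of the path at ωB97M-V/def2-TZVP//B3LYP-D3(BJ)/def2-SVP in the gas phase.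

What remains is where on the path the saddle point lies, which is a matter of bond orders; bond orders are Wiberg bond orders in the IAO basis and charges are IAO charges, at B3LYP-D3(BJ)/def2-SVP. In the calculation, C6-C4 has made 52% of its change in bond order at the transition state, and N8-C6 has made 36% of its change in bond order. Across both, the two forming and breaking bonds have made 44% of their change in bond order on average. On the position of the saddle point, the blind forecast that the transition state would be central holds: the saddle point is central.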